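What sits at the reacting atoms in this step? Look at the reaction as drawn: `Fc1ccccc1[C:9]#[N+:3][S-:4].c1coc([CH:2]=[CH2:6])n1>>Fc1ccccc1[C:9]1=[N:3][S:4][CH2:6][C@H:2]1c1ncco1`. The step drawn here, read from left to right, is a 1,3-dipolar cycloaddition of a nitrile sulfide to an alkene.

Take the left-hand molecule and start at C9. You find a phenyl ring on it, and that ring carries a fluorine on the carbon next to the one bonded to C9. C9 is triple-bonded to N3. N3 bears a formal plus charge, and the terminal sulfur, S4, bears a formal minus charge.

And the partner? It is a vinyl group on an oxazole ring. C2 is the alkene carbon that bears the ring, attached at the ring carbon lying between the ring nitrogen and the ring oxygen. C6 is the methylene end of the alkene.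

Now the right-hand side: what is new there? C9-C2 forms, joining the carbon that bears the fluorophenyl group to the alkene carbon that bears the oxazole ring. S4-C6 forms, joining the sulfur to the methylene end. Does any bond vanish outright? None does, but two lose order: C9-N3 drops to a double bond, and C2-C6 drops to a single bond.

What do you have on that side? You have one molecule, with a new five-membered ring of three carbons, one nitrogen and one sulfur, and no formal charges. The drawing also gives C2 a defined configuration.

The class is one in which two molecules become one; both reaction energies are taken between the separate, relaxed molecules of the two sides, the reactant side's energy being taken off the product side's; the level is B3LYP-D3(BJ)/def2-SVP in the gas phase, for geometries and harmonic frequencies too. This step's reaction energy: -40.2 kcal/mol in electronic energy, -36.7 kcal/mol with zero-point energy; the correction is +3.5 kcal/mol. Zero-point energy is what vibrations hold even at absolute zero; where two molecules join, part of their translation and rotation turns into new vibrations, which add to the product side's zero-point energy. Over all 22,029 computed steps in which two molecules become one, whatever their class, none larger than 28 non-hydrogen atoms, the corrections have their median at +4.5 kcal/mol; +3.4 kcal/mol to +5.6 kcal/mol holds four in five; for a step whose class is not counted, that gives: electronic reaction energy plus 4.5 kcal/mol, margin 1.1 kcal/mol. That margin comes from the classes counted, most of them cycloadditions, and holds less often outside them. Among 792 counted steps of this class the median correction is +3.8 kcal/mol; +3.3 kcal/mol to +4.6 kcal/mol holds four in five; this step's own correction lies inside that range. To estimate the reaction energy with zero-point energy of a further step of this class, add 3.8 kcal/mol to its electronic reaction energy and allow 0.8 kcal/mol (how far that range reaches from its median); a margin here is on the correction alone, not on the reaction energy's own accuracy. On this step the coarser rule gives -35.7 kcal/mol against -36.7 kcal/mol computed: 1.0 kcal/mol apart, inside the coarser rule's margin of 1.1 kcal/mol. The class's rule on this step: -40.2 kcal/mol plus 3.8 kcal/mol gives -36.4 kcal/mol, 0.3 kcal/mol from the computed -36.7 kcal/mol, inside the class's margin of 0.8 kcal/mol; on this step the class's rule is the closer of the two. B3LYP-D3(BJ)/def2-SVP puts this step's electronic reaction energy too high: on the same geometries ωB97M-V/def2-TZVP gives -49.0 kcal/mol.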